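Student: Given `[NH:6]=[CH2:5].C#[C:2][C:3](=O)[NH2:7]>>C#[C:2][CH2:5][NH2:6].O=[C:3]=[NH:7]`, what does the barrier of this step come to, and what can I carry over to a further step of its kind?

Tutor: The bonds to be made are C5-C2 and N6-H7, and the bonds to be broken are C2-C3 and H7-N7. In this step a carbon-carbon bond forms, a hydrogen-nitrogen bond forms, a carbon-carbon bond breaks, a hydrogen-nitrogen bond breaks, a carbon-nitrogen single bond becomes a double bond and a carbon-nitrogen double bond becomes a single bond; the steps of its class, steps that start from two molecules, taken from a public data set and computed anew, all share this pattern of bonds between the same elements. The class takes in which changing bonds share an atom and leaves out all else in a structure; in size the members go up to 10 non-hydrogen atoms.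

Start with the two molecules. The first is methanimine: C5 is a methylene end with two hydrogens, double-bonded to N6, which carries one hydrogen. The second is propiolamide: C3 carries the carbonyl oxygen and the amide nitrogen N7, whose two hydrogens include H7, and C2 is the inner alkyne carbon, joined to C3 on one side and by a triple bond to the terminal carbon on the other. C5-C2 links the methylene end to the alkyne carbon in the same step in which C2-C3 parts that carbon from the amide carbon. C5-N6 drops to a single bond, and N7-C3 rises to a double bond. At the saddle point the reacting atoms C2, C5, N6, H7, N7 and C3 form a ring of six atoms. New in the products are propargylamine, where C5 bears C2, N6 and two hydrogens and N6 bears the former H7 and one further hydrogen, and isocyanic acid, where C3 bears its oxygen and N7, and N7 bears one hydrogen.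

The two barriers told here count from the separated molecules; in this class two molecules meet at the saddle point; all at B3LYP-D3(BJ)/def2-SVP, geometries and harmonic frequencies too, as ideal gases at 298.15 K and 1 atm each. Zero-point energy, thermal enthalpy and entropy all change on the way up; the first two changes, and minus the temperature times the third, make the electronic barrier a free energy of activation. +12.6 kcal/mol: that is the correction of this step, whose barrier is 34.2 kcal/mol in electronic energy and 46.8 kcal/mol in free energy. +12.7 kcal/mol is the entropy term by itself: where two molecules moved and turned freely, one unit does so at the saddle point, and the rest has become vibration. Over 91 counted steps of the class: a median correction of +10.5 kcal/mol, +8.4 kcal/mol to +11.7 kcal/mol for four in five; this step's correction lies over that range. An estimate for a further step of the class: its electronic barrier and 10.5 kcal/mol on top, give or take 2.1 kcal/mol; at least four counted steps in five bear that out. Applied here the rule yields 44.7 kcal/mol, the calculation 46.8 kcal/mol; that leaves 2.1 kcal/mol, which is inside the margin; the margin is the greater distance from the median to an end of the range, so a step past the end nearer the median may still fall inside it. B3LYP-D3(BJ)/def2-SVP puts this step's electronic barrier too low: on the same geometries ωB97M-V/def2-TZVP gives 43.0 kcal/mol.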